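`C[C@:8]1([C@@H:9](C)[OH:6])O[CH2:2]1`

C8 carries a methyl group, and C9 next to it carries a methyl group, a hydrogen and the hydroxyl oxygen O6, in the step `C[C@:8]1([C@@H:9](C)[OH:6])O[CH2:2]1>>C/[C:8](O[CH2:2][OH:6])=[CH:9]\C`. A carbon-oxygen bond forms, a carbon-carbon bond breaks, a carbon-oxygen bond breaks and a carbon-carbon single bond becomes a double bond: this step and the other members of its class, steps that start from one molecule, taken from two public data sets and computed anew, share this pattern of bonds. Of a structure only the changing bonds, and which of them have an atom in common, decide on membership; 10 non-hydrogen atoms is the largest member's size. The reactant is an epoxide whose three-membered ring consists of C8, C2 and an unlabelled oxygen. C8 is a quaternary ring carbon: it bears the ring oxygen, the ring methylene C2, its methyl group and the side-chain carbon C9. C9 is a secondary alcohol carbon, and O6 stands three bonds from C2 along the path through C9 and C8. In the step, C2-O6 forms, C8-C2 breaks and the epoxide ring opens. C9-O6 breaks, and C8-C9 rises to a double bond. At the saddle point, C2, O6, C9 and C8 make up a ring of four atoms. The product is an enol ether: the alkene carbon C8 now bears a methyl group and the former ring oxygen, and the alkene carbon C9 bears a methyl group and a hydrogen. C2 is now a methylene between two oxygens, and O6 on it is a hydroxyl oxygen. On geometries from B3LYP-D3(BJ)/def2-SVP throughout: electronic energies in the gas phase, with barriers from the minimum at the reactant end of the path. This step's barrier reads 88.3 kcal/mol at M06-2X/def2-TZVP and 83.8 kcal/mol at ωB97M-V/def2-TZVP, a move by -4.5 kcal/mol. That move has a median of -2.2 kcal/mol in its class (343 steps computed alike) and runs from -3.1 kcal/mol to -0.5 kcal/mol in eight of ten: this step lies under the lower end of that span. The barrier at ωB97M-V/def2-TZVP of a next step computed alike is estimated by its barrier at M06-2X/def2-TZVP with the class's median added, give or take 1.7 kcal/mol: it held in eight of ten or more of these steps. 4.5 kcal/mol is this step's miss with nothing added, 2.3 kcal/mol its miss with the median added (88.3 kcal/mol gives 86.1 kcal/mol, against 83.8 kcal/mol at ωB97M-V/def2-TZVP); the second is outside the allowance. This step belongs to the 343 steps counted.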